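`N#CC[N:3]=[N+:8]=[N-:4].CC(C)(C)[CH:5]=[CH2:6]>>CC(C)(C)[C@H:5]1[N:4]=[N:8][N:3](CC#N)[CH2:6]1`

`N#CC[N:3]=[N+:8]=[N-:4].COC(OC)[CH:5]=[CH2:6]>>COC(OC)[C@@H:5]1[N:4]=[N:8][N:3](CC#N)[CH2:6]1`

Read from left to right, both reactions drawn here are of one class: each is a 1,3-dipolar cycloaddition of an azide to an alkene.

Single change between the two: the group on C5. The tert-butyl member has a carbon bearing three methyl groups there, the dimethoxymethyl member a carbon bearing one hydrogen and two methoxy groups. Everything else is shared. The azide is cyanomethyl azide in both: a chain of three nitrogens, with N3 carrying the methylene that leads to the cyano group, N8 in the middle with the formal plus charge, and N4 at the free end with the formal minus charge. The alkene is monosubstituted in each case: C5 holds a hydrogen and the varied group, and C6 is the methylene end. Two bonds form, N3-C6 and N4-C5, joining the end nitrogens of the azide to the two alkene carbons. C5-C6 drops to a single bond, and N3-N8 drops to a single bond. Worth noting for later: the varied group stands directly on an atom that takes a new bond. Products: two triazolines, each a ring of five atoms, running C5, N4, N8, N3, C6, with a double bond drawn between N4 and N8.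

Two barriers that lie 1.0 kcal/mol or less apart count as too close to call; electronic energy and the gas phase apply to every barrier here; each structure is the one optimised at B3LYP-D3(BJ)/def2-SVP, whatever the level of its energy; both members' barriers are counted from the separated molecules.

The tert-butyl member comes to a barrier of 20.0 kcal/mol at B3LYP/def2-SVP, the dimethoxymethyl member to one of 17.1 kcal/mol; the gap is 2.9 kcal/mol, and the lower barrier is the dimethoxymethyl member's.

The tert-butyl member's barrier stands at 11.8 kcal/mol and the dimethoxymethyl member's at 8.8 kcal/mol at B3LYP-D3(BJ)/def2-SVP: the dimethoxymethyl member has the lower barrier, by 3.0 kcal/mol.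

Between B3LYP/def2-SVP and B3LYP-D3(BJ)/def2-SVP the two barriers move by -8.2 kcal/mol (the tert-butyl member) and -8.3 kcal/mol (the dimethoxymethyl member); the dimethoxymethyl member's barrier less the tert-butyl member's makes a gap of -2.9 kcal/mol before the change and of -3.0 kcal/mol after, a move of 0.1 kcal/mol.

With 490 pairs of 505 reactions of this class counted, a single barrier moves by a median of 7.5 kcal/mol, the gap of a pair by a median of 0.6 kcal/mol, signs left aside; eight of ten gaps stay within 1.3 kcal/mol; of the 267 pairs whose gap is called at B3LYP/def2-SVP, the order at B3LYP-D3(BJ)/def2-SVP is the same in 218, the reverse in 1 and too close to call in 48; this pair is one of those counted.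

As for a further pair of this class, the gap at B3LYP-D3(BJ)/def2-SVP is usually found within 1.3 kcal/mol of the gap at B3LYP/def2-SVP; the barriers themselves move at least twice as far: 7.5 kcal/mol in the median against 0.6 kcal/mol; these numbers leave aside how near either level comes to the truth.

Worked on this pair: a move of 0.1 kcal/mol, within the allowance of 1.3 kcal/mol; the order of the two holds, with the dimethoxymethyl member the lower at B3LYP/def2-SVP as at B3LYP-D3(BJ)/def2-SVP.

How often such an estimate holds was counted on some computed cases of the class; for further cases it may hold less often.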